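Start with what the forecaster had in hand: the structures, the bonds that change, and the level and medium of the calculation. It had no number from the calculation at all, so no energy, no length and no bond order. You get the same view: `O=C1CC[N+:5](=[CH2:6])[N-:9]1.CN(C)[CH:3]=[CH2:1]>>CN(C)[C@@H:3]1[CH2:6][N:5]2CCC(=O)[N:9]2[CH2:1]1`

The step drawn here, read from left to right, is a 1,3-dipolar cycloaddition of an azomethine imine to an alkene. Here partner A is `[CH2:6]=[N+:5]1CCC(=O)[N-:9]1`, which bears N5, C6 and N9, and partner B is `[CH2:1]=[CH:3]N(C)C`, which bears C1 and C3.

Read the drawing with me. In partner A, a five-membered ring holds a carbonyl group and two adjacent nitrogens, N5 and N9. N5 carries the positive formal charge and the methylene carbon C6. N9 carries the negative formal charge and stands next to the carbonyl carbon. In partner B, C3 bears the dimethylamino group and C1 is the terminal methylene carbon. Which bonds must change? C6-C3 and N9-C1 form. C6-N5 drops to a single bond, and C3-C1 drops to a single bond. The drawn product holds two fused five-membered rings.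

What would somebody reason from that alone? The forecaster pictured C6 as the electrophilic end of the dipole and N9 as its nucleophilic end. The forecaster expected C6-C3 to be the more advanced of the two forming bonds at the transition state. It reasoned that C6 should carry the largest empty-orbital coefficient of the dipole. It reasoned that the carbonyl group conjugated to N9 should make that nitrogen a softer partner, and that its bond to C1 should lag. The forecaster concluded that the transition state should come early, with both forming bonds still long. On the energy, the forecaster reasoned that a reactive, charge-separated dipole meeting an electron-rich alkene should keep the climb in enthalpy down. The forecaster expected the meeting of two molecules to add an entropic cost on top.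

So what does the calculation find? The path has a single stage, and its saddle point shows a single imaginary frequency of 437i cm-1.

Take C6-C3. The optimised structure has C6-C3 measuring 2.12 Å at the transition state. The forecast of 2.20 Å for C6-C3 came out 0.08 Å too long, which counts as a hit.

The other forming bond stands with N9-C1 measuring 2.18 Å. The forecast of 2.60 Å for N9-C1 came out 0.42 Å too long.

For scale, the path ends with C6-C3 measuring 1.55 Å at the product end of the path and N9-C1 measuring 1.45 Å.

How far have the bonds come? You need one definition here: by bond order is meant the Wiberg bond order in the IAO basis, by charge the IAO charge, at B3LYP-D3(BJ)/def2-SVP. The two forming bonds show C6-C3 with a bond order of 0.43 at the transition state and N9-C1 with a bond order of 0.35. The two drawn double bonds show C6-N5 with a bond order of 1.33 and C3-C1 with a bond order of 1.45. Put on a scale from one end of the path to the other, C6-C3 stands at 44% of its change in bond order, and N9-C1 stands at 35% of its change in bond order. On average the two forming bonds stand at 39% of their change in bond order. The blind forecast that the transition state would be early holds: this is an early transition state.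

How do the two forming bonds share the motion? The structure has a synchronicity of 0.89 at the transition state. In the imaginary mode, C6-C3 makes up 62% of the stretching of the two forming bonds in the imaginary mode, and N9-C1 makes up 38% of the stretching of the two forming bonds in the imaginary mode.

Now look at the frontier orbitals. Partner B offers the HOMO of partner B at -5.3 eV at B3LYP-D3(BJ)/def2-SVP, and partner A offers the LUMO of partner A at -1.7 eV at B3LYP-D3(BJ)/def2-SVP. Which pairing has the narrower gap? The gap from the HOMO of partner A to the LUMO of partner B at B3LYP-D3(BJ)/def2-SVP, 7.3 eV, is larger than the gap from the HOMO of partner B to the LUMO of partner A at B3LYP-D3(BJ)/def2-SVP, 3.6 eV. Follow the charge next: partner A has taken up 0.04 e of charge at the transition state, and partner B has given up 0.04 e of charge at the transition state.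

That brings you to the cost. What follows is free energy (low modes after Grimme, 1 atm) at ωB97M-V/def2-TZVP on geometries from B3LYP-D3(BJ)/def2-SVP in the gas phase, with each barrier counted from the separated molecules, wherever nothing else is named. How is the electronic barrier built up? The 16.5 kcal/mol of electronic energy to distort partner A, the 14.8 kcal/mol of electronic energy to distort partner B and the electronic interaction energy of -18.4 kcal/mol between them add up to the barrier of 12.9 kcal/mol in electronic energy above the separated molecules at B3LYP-D3(BJ)/def2-SVP in the gas phase. Between the two partners, the electronic distortion energy of partner B at B3LYP-D3(BJ)/def2-SVP in the gas phase, 14.8 kcal/mol, is smaller than that of partner A, 16.5 kcal/mol.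

The step as a whole comes with a -19.8 kcal/mol reaction energy in free energy (low modes after Grimme, 1 atm) between the separate, relaxed molecules of the two sides at ωB97M-V/def2-TZVP//B3LYP-D3(BJ)/def2-SVP in the gas phase. And the climb you came for? In free energy the calculation reaches a 32.1 kcal/mol barrier in free energy (low modes after Grimme, 1 atm) above the separated molecules at ωB97M-V/def2-TZVP//B3LYP-D3(BJ)/def2-SVP in the gas phase. The blind forecast of 16.0 kcal/mol for the barrier in free energy (low modes after Grimme, 1 atm) above the separated molecules at ωB97M-V/def2-TZVP//B3LYP-D3(BJ)/def2-SVP in the gas phase came out 16.1 kcal/mol too low.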